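`Br[C:3]([CH:4]=[CH2:9])=[CH2:6].C1COC([CH:1]=[O:8])O1`

Start with what hangs on the reacting atoms. The diene `[CH2:9]=[CH:4][C:3](=[CH2:6])Br` carries its bromine on C3, an inner carbon, and its two ends, C6 and C9, are plain methylene ends. The partner is an aldehyde, and the one thing we vary is the group on the aldehyde carbon C1. That group sits directly on an atom that gains a bond. In `[O:8]=[CH:1]C1OCCO1` it is 1,3-dioxolan-2-yl, a five-membered ring whose two oxygens are both on the carbon joined to C1. In `CC(=O)OC[CH:1]=[O:8]` it is acetoxymethyl, a methylene on C1 that bears a single ester oxygen. Neither group has an atom that takes part in the ring closure.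

The reaction, drawn for the dioxolane aldehyde, is `Br[C:3]([CH:4]=[CH2:9])=[CH2:6].C1COC([CH:1]=[O:8])O1>>Br[C:3]1=[CH:4][CH2:9][C@@H:1](C2OCCO2)[O:8][CH2:6]1`. Two bonds form, C9-C1 and C6-O8, and a six-membered ring closes with the bromine on C3. C1-O8 drops to a single bond. C4-C3 rises to a double bond, while C3-C6 and C4-C9 drop to single bonds.

A chemist handed only these drawings might reason as a blind forecaster did. The forecaster reasoned that the barrier would hang on the electrophilic character of the aldehyde carbon. It reasoned that two oxygens next to C1 would pull harder than one. It reasoned that the ester carbonyl would add less pull from its place one atom further away. The forecaster concluded that the 1,3-dioxolan-2-yl member would have the lower barrier. The forecaster guessed a figure for the gap as well.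

Unless something else is named, barriers are counted from the separated molecules and given in electronic energy, in the gas phase, at ωB97M-V/def2-TZVP//B3LYP-D3(BJ)/def2-SVP. The blind forecast that the 1,3-dioxolan-2-yl member would have the lower barrier holds: the barrier in electronic energy above the separated molecules at ωB97M-V/def2-TZVP//B3LYP-D3(BJ)/def2-SVP in the gas phase for the acetoxymethyl member, 24.7 kcal/mol, is higher than that for the 1,3-dioxolan-2-yl member, 20.1 kcal/mol. On the size of the gap, the blind forecast of 1.5 kcal/mol for the gap by which the 1,3-dioxolan-2-yl member would lie below the other, both barriers taken in electronic energy above the separated molecules at ωB97M-V/def2-TZVP//B3LYP-D3(BJ)/def2-SVP in the gas phase, came out 3.1 kcal/mol too small. For the swap of groups at C1, the barrier in electronic energy above the separated molecules at ωB97M-V/def2-TZVP//B3LYP-D3(BJ)/def2-SVP in the gas phase of the 1,3-dioxolan-2-yl member lies 4.6 kcal/mol below that of the acetoxymethyl member.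

Now the two transition states, each endo, with the reacting atoms in a ring of six. Bond orders are Wiberg bond orders in the IAO basis and charges are IAO charges, at B3LYP-D3(BJ)/def2-SVP. The carbon carrying the group is C1, and its new partner is C9. The two members are about the same in the C9-C1 distance, the charge on C9 and the charge on C6, all at the transition state. At the carbonyl oxygen the new bond is C6-O8, and here C6-O8 at the transition state of the acetoxymethyl member, 2.02 Å, is shorter than that bond at the transition state of the 1,3-dioxolan-2-yl member, 2.07 Å. Turning to the carbonyl pair itself, the charge on C1 at the transition state of the acetoxymethyl member, 0.16 e, is more positive than that at the transition state of the 1,3-dioxolan-2-yl member, 0.13 e. On the oxygen of that pair, the charge on O8 at the transition state of the 1,3-dioxolan-2-yl member, -0.46 e, is more negative than that at the transition state of the acetoxymethyl member, -0.43 e. The transition state is central in both members.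

Where the step ends, with the ring closed, the reaction energy in electronic energy between the separate, relaxed molecules of the two sides at ωB97M-V/def2-TZVP//B3LYP-D3(BJ)/def2-SVP in the gas phase for the acetoxymethyl member, -30.0 kcal/mol, is higher than that for the 1,3-dioxolan-2-yl member, -33.4 kcal/mol. From the method behind the geometries, the barrier in electronic energy above the separated molecules at B3LYP-D3(BJ)/def2-SVP in the gas phase for the acetoxymethyl member, 18.9 kcal/mol, is higher than that for the 1,3-dioxolan-2-yl member, 13.4 kcal/mol.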